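`C[C:10](C)=[CH:1]Br.Fc1ccc([C:6](=[O:8])[O:5][OH:4])cc1`

Three bonds have to be made and two broken: C10-O4, C1-O4 and H4-O8 form, while O4-H4 and O4-O5 break. The reaction as drawn is `C[C:10](C)=[CH:1]Br.Fc1ccc([C:6](=[O:8])[O:5][OH:4])cc1>>C[C:10]1(C)[C@@H:1](Br)[O:4]1.Fc1ccc([C:6]([OH:8])=[O:5])cc1`. As drawn, from left to right, this step is an epoxidation of an alkene by a peracid (the Prilezhaev reaction).

In the alkene, C10 carries two methyl groups, and C1 carries a bromine atom and one hydrogen. C10-C1 is the double bond of this partner, and it drops to a single bond. In the other partner, a benzene ring with a fluorine atom in the para position bears C6. From C6 a chain runs through O5 and O4 to H4, and O8 is the carbonyl oxygen on C6. Both bonds that break start at O4, and two of the three that form end there. O4 leaves O5 and ends up bonded to both C10 and C1, while H4 moves from O4 to O8. O5-C6 rises to a double bond and C6-O8 drops to a single bond. The acid `[O:5]=[C:6]([OH:8])c1ccc(F)cc1` therefore has O5 as its carbonyl oxygen and O8 as its hydroxyl oxygen. The other product, `C[C:10]1(C)[O:4][C@@H:1]1Br`, holds a three-membered ring. The bromine atom stays on C1, and the two methyl groups stay on C10.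

The level here is B3LYP-D3(BJ)/def2-SVP in the gas phase and the kind of energy electronic energy, save where another is named; a barrier is measured from the complex of the two partners. Bond orders are Wiberg bond orders in the IAO basis.

The atom to follow is O4, with its distances to C10, C1, O5 and H4, and with H4-O8 read beside them. The point at 1% of the stretch of the path in which the bonds change has an electronic energy at B3LYP-D3(BJ)/def2-SVP in the gas phase of 9.0 kcal/mol above the complex of the two partners, with 2.38 Å for C10-O4 (bond order 0.05), 2.51 Å for C1-O4 (0.04), 1.71 Å for H4-O8 (0.11), 0.99 Å for O4-H4 (0.75), 1.48 Å for O4-O5 (0.91).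

Where on the path does the transition state lie? The transition state comes at 37% of the stretch of the path in which the bonds change. The calculation gives a barrier of 18.8 kcal/mol in electronic energy above the complex of the two partners at B3LYP-D3(BJ)/def2-SVP in the gas phase. The same saddle point carries a barrier of 27.6 kcal/mol in electronic energy above the complex of the two partners at ωB97M-V/def2-TZVP//B3LYP-D3(BJ)/def2-SVP in the gas phase.

How far have the bond changes come at that saddle point? Judged by how far the bond changes have come at the transition state, 27% on average (under 40% early, over 60% late), the transition state is early; the per cent of the stretch says where it lies on the way, which is another measure. Of the two bonds that break at O4, which has moved further there? O4-O5 is further along than O4-H4 at the transition state.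

Along the path the bonds change in one stage. Within that stage, do O4-O5 and O4-H4 change together or one after the other? Along the path O4-O5 changes before O4-H4. And how do C10-O4 and H4-O8 stand to each other? Along the path H4-O8 lags behind C10-O4. What of the two bonds at H4? Along the path H4-O8 and O4-H4 change together.

O4-H4 and H4-O8 are the bonds to read at the next point. The point at 74% of the stretch of the path in which the bonds change has an electronic energy at B3LYP-D3(BJ)/def2-SVP in the gas phase of 3.3 kcal/mol above the complex of the two partners, with 1.65 Å for C10-O4 (bond order 0.70), 1.82 Å for C1-O4 (0.63), 1.44 Å for H4-O8 (0.32), 1.14 Å for O4-H4 (0.54), 2.17 Å for O4-O5 (0.11).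

The point at 74% of that stretch is not the path's end: its energy stands 60.4 kcal/mol above the minimum at the product end of the path. The whole path has a -57.1 kcal/mol reaction energy in electronic energy between the minima at the two ends of the path at B3LYP-D3(BJ)/def2-SVP in the gas phase.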